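Notes to self on one step: `CC(=O)[N-:7]/[N+:8](C)=[N:4]/C.C1C[CH:6]=[CH:5]O1>>CC(=O)[N:7]1[N:8](C)[N:4](C)[C@@H:6]2CCO[C@H:5]12`.

The forecaster thought straight away of the ring oxygen beside C5: its lone pair should push electron density onto C6, which would make C6 the nucleophilic end of the double bond.

The step drawn here, read from left to right, is a 1,3-dipolar cycloaddition of an azimine to an alkene.

Partner A is `C/[N:4]=[N+:8](\C)[N-:7]C(C)=O`, which bears N4, N7 and N8, and partner B is `[CH:6]1=[CH:5]OCC1`, which bears C5 and C6. In partner A the acetyl group sits on N7, which carries the formal negative charge. N8 in the middle carries the formal positive charge and a methyl group, and N4 at the far end carries the other methyl group. In partner B, C5 is bonded to the ring oxygen and C6 to a methylene carbon of the same ring. N4-C6 and N7-C5 form, and the new ring of five atoms (N4, N8, N7, C5, C6) shares C5 and C6 with the oxygen ring. N4-N8 and C6-C5, both drawn double, drop to single bonds.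

The forecaster reasoned that the acetyl group should drain charge from N7 by conjugation, so N7 would be a weaker nucleophile than a plain amide nitrogen. It reasoned that the imine-type N4 should be the more electrophilic end of the dipole. The forecaster concluded that attack of C6 on N4 should dominate the orbital interaction. It expected N4-C6 to be the shorter of the two forming distances at the transition state and N7-C5 the longer.

For the climb, the forecaster reasoned that a strongly polarized enol ether should make the addition fairly easy. It expected the acetyl-stabilized dipole to be nothing exceptionally reactive, and it guessed a barrier between those two pulls. Last, the forecaster pictured the transition state as central along the path, and it reasoned that both bonds would still be stretched past their final lengths and that the charge build-up would stay modest.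

So much for the structures alone; now the computed saddle point. The reacting atoms form a ring of five atoms at the transition state, and the arrangement is exo. Along the path the bonds change in one stage.

Take the distance between N4 and C6. The optimised structure has an N4-C6 distance of 2.12 Å at the transition state. The forecast of 2.05 Å for N4-C6 was 0.07 Å too short, which counts as a hit. The other new bond stands at an N7-C5 distance of 2.22 Å. The forecast of 2.35 Å for N7-C5 was 0.13 Å too long, which counts as a hit. The product gives the reference for both: an N4-C6 distance of 1.46 Å at the product end of the path and an N7-C5 distance of 1.46 Å.

A second measure of the same saddle point is worth writing down. One convention for it: by bond order is meant the Wiberg bond order in the IAO basis, by charge the IAO charge, at B3LYP-D3(BJ)/def2-SVP. How far have the two forming bonds come? The same structure has N4-C6 with a bond order of 0.38 at the transition state and N7-C5 with a bond order of 0.28. The bonds that the partners bring along stand at N4-N8 with a bond order of 1.34, C6-C5 with a bond order of 1.42 and N8-N7 with a bond order of 1.18. On the scale from reactant to product, N4-C6 has covered 39% of the way to its product bond order, and N7-C5 has covered 29% of the way to its product bond order. On average the two forming bonds stand at 34% of their change in bond order. The blind forecast that the transition state would be central does not hold: this is an early transition state.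

Which frontier pair is the closer one for these two molecules? Partner B has the HOMO of partner B at -5.8 eV at B3LYP-D3(BJ)/def2-SVP and the LUMO of partner B at 0.8 eV at B3LYP-D3(BJ)/def2-SVP. Partner A has the HOMO of partner A at -6.4 eV at B3LYP-D3(BJ)/def2-SVP and the LUMO of partner A at -2.1 eV at B3LYP-D3(BJ)/def2-SVP. The gap from the HOMO of partner B to the LUMO of partner A at B3LYP-D3(BJ)/def2-SVP, 3.7 eV, is smaller than the gap from the HOMO of partner A to the LUMO of partner B at B3LYP-D3(BJ)/def2-SVP, 7.2 eV. Charge flow between the two is the next entry. Partner B has given up 0.13 e of charge at the transition state, and partner A has taken up 0.13 e of charge at the transition state.

Last come the energies, and the convention needs stating. The level is ωB97X-D/def2-TZVP//B3LYP-D3(BJ)/def2-SVP in the gas phase, the energies are given in electronic energy and a barrier is counted from the complex of the two partners, unless something else is named. From one minimum to the other the step has a reaction energy that comes to -36.0 kcal/mol in electronic energy between the minima at the two ends of the path at ωB97X-D/def2-TZVP//B3LYP-D3(BJ)/def2-SVP in the gas phase. That leaves the climb itself. The transition state stands at the top of a barrier that comes to 17.7 kcal/mol in electronic energy above the complex of the two partners at ωB97X-D/def2-TZVP//B3LYP-D3(BJ)/def2-SVP in the gas phase. The blind forecast of 17.0 kcal/mol for the barrier in electronic energy above the complex of the two partners at ωB97X-D/def2-TZVP//B3LYP-D3(BJ)/def2-SVP in the gas phase was 0.7 kcal/mol too low, which counts as a hit.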